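The case is the step `CO[C:7]([O:6][C@H:8](c1ccc(O)cc1)[CH:9]=[CH2:3])=[CH2:1]>>CO[C:7](=[O:6])[CH2:1][CH2:3]/[CH:9]=[CH:8]/c1ccc(O)cc1`. Read from the left, C7 carries a methoxy group and the methylene end C1, and it is joined through O6 to C8. C8 carries a hydrogen, a para-hydroxyphenyl group and the vinyl unit made of C9 and the methylene end C3. The two methylene ends are thus the atoms that must meet. As drawn, C1-C3 forms and O6-C8 breaks. In the same step C7-O6 rises to a double bond, C8-C9 rises to a double bond, C1-C7 drops to a single bond and C9-C3 drops to a single bond. As drawn, from left to right, this step is a Claisen-type [3,3]-sigmatropic rearrangement of an allyl vinyl or allyl aryl ether, sulfide or amine. At the saddle point the reacting atoms form a ring of six atoms, arranged as a boat.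

How high is the climb over this saddle point, and which number deserves the name of barrier? How far does a quoted value move from one kind of energy to the next? How far does it move from one level to another on the same geometries?

The convention comes first: unless something else is named, an energy here is an electronic energy at ωB97M-V/def2-TZVP on geometries from B3LYP-D3(BJ)/def2-SVP in the gas phase, and a barrier is counted from the reactant at its lowest located minimum. On that convention the calculation gives the step a barrier of 24.4 kcal/mol in electronic energy above the reactant at its lowest located minimum at ωB97M-V/def2-TZVP//B3LYP-D3(BJ)/def2-SVP in the gas phase.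

Zero-point energy is the next kind, and the computed step has a barrier of 22.9 kcal/mol in electronic energy with zero-point energy above the reactant at its lowest located minimum at ωB97M-V/def2-TZVP//B3LYP-D3(BJ)/def2-SVP in the gas phase. For enthalpy the same saddle point stands at a barrier of 22.8 kcal/mol in enthalpy above the reactant at its lowest located minimum at ωB97M-V/def2-TZVP//B3LYP-D3(BJ)/def2-SVP in the gas phase. The harmonic free energy comes out as a barrier of 23.3 kcal/mol in free energy (harmonic, 1 atm) above the reactant at its lowest located minimum at ωB97M-V/def2-TZVP//B3LYP-D3(BJ)/def2-SVP in the gas phase.

The treatment of low modes after Grimme places the entropy of each vibration between that of a harmonic oscillator and that of a free rotor, closer to the rotor the softer the vibration, while zero-point energy and enthalpy stay harmonic. With that treatment the step has a barrier of 23.0 kcal/mol in free energy (low modes after Grimme, 1 atm) above the reactant at its lowest located minimum at ωB97M-V/def2-TZVP//B3LYP-D3(BJ)/def2-SVP in the gas phase. A change of standard state brings a barrier of 23.3 kcal/mol in free energy (harmonic, 1 M) above the reactant at its lowest located minimum at ωB97M-V/def2-TZVP//B3LYP-D3(BJ)/def2-SVP in the gas phase, and with the low modes treated as just described, a barrier of 23.0 kcal/mol in free energy (low modes after Grimme, 1 M) above the reactant at its lowest located minimum at ωB97M-V/def2-TZVP//B3LYP-D3(BJ)/def2-SVP in the gas phase.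

The same ladder can also be read as shifts of the electronic barrier: going from electronic energy to electronic energy with zero-point energy at B3LYP-D3(BJ)/def2-SVP in the gas phase lowers the barrier, counted from the reactant at its lowest located minimum, by 1.5 kcal/mol, and going from electronic energy to enthalpy at B3LYP-D3(BJ)/def2-SVP in the gas phase lowers the barrier, counted from the reactant at its lowest located minimum, by 1.6 kcal/mol. For the free energies, going from electronic energy to free energy (harmonic, 1 atm) at B3LYP-D3(BJ)/def2-SVP in the gas phase lowers the barrier, counted from the reactant at its lowest located minimum, by 1.1 kcal/mol, and going from electronic energy to free energy (low modes after Grimme, 1 atm) at B3LYP-D3(BJ)/def2-SVP in the gas phase lowers the barrier, counted from the reactant at its lowest located minimum, by 1.4 kcal/mol. With the other standard state, going from electronic energy to free energy (harmonic, 1 M) at B3LYP-D3(BJ)/def2-SVP in the gas phase lowers the barrier, counted from the reactant at its lowest located minimum, by 1.1 kcal/mol, and going from electronic energy to free energy (low modes after Grimme, 1 M) at B3LYP-D3(BJ)/def2-SVP in the gas phase lowers the barrier, counted from the reactant at its lowest located minimum, by 1.4 kcal/mol.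

The kind of energy now stays fixed, and the functional and basis set change while the geometries stay as they were. Side by side, the barrier in electronic energy above the reactant at its lowest located minimum in the gas phase, always with the saddle point and the minima on both sides as optimised at B3LYP-D3(BJ)/def2-SVP, comes to 18.2 kcal/mol at B3LYP-D3(BJ)/def2-SVP, 16.2 kcal/mol at B3LYP-D3(BJ)/def2-TZVP, 25.2 kcal/mol at M06-2X/def2-TZVP, 21.8 kcal/mol at PBE0-D3(BJ)/def2-SVP and 24.4 kcal/mol at ωB97M-V/def2-TZVP. Each of these can be set against the level that produced the geometries. Set against B3LYP-D3(BJ)/def2-SVP, B3LYP-D3(BJ)/def2-TZVP//B3LYP-D3(BJ)/def2-SVP lowers the barrier, counted from the reactant at its lowest located minimum, by 2.0 kcal/mol, both in electronic energy in the gas phase. For the two remaining comparisons, set against B3LYP-D3(BJ)/def2-SVP, M06-2X/def2-TZVP//B3LYP-D3(BJ)/def2-SVP raises the barrier, counted from the reactant at its lowest located minimum, by 7.0 kcal/mol, both in electronic energy in the gas phase, and set against B3LYP-D3(BJ)/def2-SVP, PBE0-D3(BJ)/def2-SVP//B3LYP-D3(BJ)/def2-SVP raises the barrier, counted from the reactant at its lowest located minimum, by 3.6 kcal/mol, both in electronic energy in the gas phase.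

Beyond the saddle point the path ends at the product `COC(=O)CC/C=C/c1ccc(O)cc1`. The step has a reaction energy in electronic energy between the minima at the two ends of the path at B3LYP-D3(BJ)/def2-SVP in the gas phase that comes to -44.9 kcal/mol. It also has a reaction energy in electronic energy between the minima at the two ends of the path at ωB97M-V/def2-TZVP//B3LYP-D3(BJ)/def2-SVP in the gas phase that comes to -43.7 kcal/mol.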